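Both reactions start from the same alkyne, `C[C:3]#[C:1]Br`, and differ only in the azide: `CC(C)(C)[N:5]=[N+:7]=[N-:4]` in the tert-butyl member and `COC[N:5]=[N+:7]=[N-:4]` in the methoxymethyl member. The varied group stands on N5, an atom that gains a bond. In both members N5 bonds to C3, the alkyne carbon that bears the methyl group, and N4 bonds to C1, the alkyne carbon that bears bromine. Five atoms, N5, N7, N4, C1 and C3, make up the ring of the transition state. The varied group and the methyl group on C3 end up on neighbouring atoms of that ring.

From the drawn structures the forecaster reasoned that the tert-butyl group would be a wide substituent beside that methyl group. One of its three methyl groups was thought to be pushed toward the methyl group on C3 during the approach of N5, and that should raise the energy of the transition state. The forecaster pictured the methoxymethyl group as a slim primary carbon that could rotate its oxygen-bearing arm away from the alkyne. It judged the electronic effects of both groups to be weak and expected the difference in width to dominate. It concluded that the methoxymethyl member would have the lower barrier, and it guessed how wide the gap would be.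

What follows is electronic energy at ωB97M-V/def2-TZVP on geometries from B3LYP-D3(BJ)/def2-SVP in the gas phase wherever nothing else is named, with each barrier counted from the separated molecules. The blind forecast that the methoxymethyl member would have the lower barrier holds: the barrier in electronic energy above the separated molecules at ωB97M-V/def2-TZVP//B3LYP-D3(BJ)/def2-SVP in the gas phase for the tert-butyl member, 22.8 kcal/mol, is higher than that for the methoxymethyl member, 21.5 kcal/mol. On the width of the gap, the blind forecast of 2.0 kcal/mol for the gap by which the methoxymethyl member would lie below the other, both barriers taken in electronic energy above the separated molecules at ωB97M-V/def2-TZVP//B3LYP-D3(BJ)/def2-SVP in the gas phase, came out 0.7 kcal/mol too large, which counts as a hit. In the calculation, the barrier in electronic energy above the separated molecules at ωB97M-V/def2-TZVP//B3LYP-D3(BJ)/def2-SVP in the gas phase of the methoxymethyl member lies 1.3 kcal/mol below that of the tert-butyl member.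

The bond orders are of Wiberg's kind, in the IAO basis and the charges are IAO charges, at B3LYP-D3(BJ)/def2-SVP. The varied group stands on N5. The bond to ask about next is the new one at that atom, N5-C3. N5-C3 at the transition state of the tert-butyl member, 2.29 Å, is longer than that bond at the transition state of the methoxymethyl member, 2.23 Å. The other new bond lies at the far end of the azide, where N4 meets the carbon that bears bromine. N4-C1 at the transition state of the tert-butyl member, 2.12 Å, is shorter than that bond at the transition state of the methoxymethyl member, 2.22 Å. Within one member the two distances can be set against each other. N5-C3 at the transition state of the tert-butyl member, 2.29 Å, is longer than N4-C1, 2.12 Å. N5-C3 at the transition state of the methoxymethyl member, 2.23 Å, and N4-C1, 2.22 Å, are about the same. How far each bond has come is a separate question. At the transition state of the tert-butyl member, N4-C1 and N5-C3 are about equally far along, and N4-C1 and N5-C3 are about equally far along at the transition state of the methoxymethyl member. For the position on the path, the transition state is early in both members.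

The carbon that bears bromine, C1, carries -0.20 e on C1 at the transition state of the tert-butyl member, beside -0.22 e on C1 at the transition state of the methoxymethyl member. Across the remaining reacting atoms, the two members are about the same in the charge on N5, the charge on N4 and the charge on C3, all at the transition state. Both members end in a five-membered triazole ring with bromine on C1 and methyl on C3. The reaction energy in electronic energy between the separate, relaxed molecules of the two sides at ωB97M-V/def2-TZVP//B3LYP-D3(BJ)/def2-SVP in the gas phase for the tert-butyl member, -74.9 kcal/mol, is higher than that for the methoxymethyl member, -78.2 kcal/mol. A second pair of barriers stands beside these. The barrier in electronic energy above the separated molecules at B3LYP-D3(BJ)/def2-SVP in the gas phase for the methoxymethyl member, 15.8 kcal/mol, is lower than that for the tert-butyl member, 17.6 kcal/mol.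

And the N4-C1 distance at the transition state, how does it go with the barrier in this pair?

In this pair the lower barrier in electronic energy above the separated molecules at ωB97M-V/def2-TZVP//B3LYP-D3(BJ)/def2-SVP in the gas phase goes with the longer N4-C1 distance at the transition state.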